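A: Start with the drawn cation: `Cl[C:3]([CH+][C:5](Cl)=[CH2:9])=[CH2:8]>>Cl[C+:3]1C=[C:5](Cl)[CH2:9][CH2:8]1`. The two reacting atoms are the methylene ends C8 and C9. Each is bonded to a carbon that bears a chlorine, C3 and C5, and between those two stands a carbon with one hydrogen and the formal positive charge.

B: And the other side of the arrow?

A: The bond C8-C9 forms, while C8-C3 and C5-C9 each drop to a single bond and the bond between C5 and the central CH carbon rises to a double bond. The drawn charge now stands on C3. The product as drawn holds a five-membered ring.

A: As drawn, from left to right, this step is a 4 pi electrocyclic ring closure of a pentadienyl cation.

B: How high is the barrier, then? And what do we mean by "the barrier" of one saddle point: which kind of energy, counted from where?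

A: We need a convention for that: unless something else is named, an energy here is an electronic energy at ωB97M-V/def2-TZVP on geometries from B3LYP-D3(BJ)/def2-SVP in the gas phase, and a barrier is counted from the reactant at its lowest located minimum. The step then has a 4.9 kcal/mol barrier in electronic energy above the reactant at its lowest located minimum at ωB97M-V/def2-TZVP//B3LYP-D3(BJ)/def2-SVP in the gas phase.

B: That is the bare electronic energy. Where does the zero-point term place it?

A: With that term, the calculation finds a 4.5 kcal/mol barrier in electronic energy with zero-point energy above the reactant at its lowest located minimum at ωB97M-V/def2-TZVP//B3LYP-D3(BJ)/def2-SVP in the gas phase.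

B: Enthalpy next?

A: The thermal terms give a 4.0 kcal/mol barrier in enthalpy above the reactant at its lowest located minimum at ωB97M-V/def2-TZVP//B3LYP-D3(BJ)/def2-SVP in the gas phase.

B: And the free energy of activation? Define it for me.

A: The free energy of activation is the free-energy gap between the saddle point and the starting minimum, the quantity that enters a rate expression. Here the step carries a 5.4 kcal/mol barrier in free energy (harmonic, 1 atm) above the reactant at its lowest located minimum at ωB97M-V/def2-TZVP//B3LYP-D3(BJ)/def2-SVP in the gas phase.

B: What is the shift on going there from electronic energy?

A: Going from electronic energy to free energy (harmonic, 1 atm) at B3LYP-D3(BJ)/def2-SVP in the gas phase moves the barrier, counted from the reactant at its lowest located minimum, by 0.5 kcal/mol, which counts as about the same.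

B: What happens with the low modes?

A: With those modes handled apart, the step has a 5.0 kcal/mol barrier in free energy (low modes after Grimme, 1 atm) above the reactant at its lowest located minimum at ωB97M-V/def2-TZVP//B3LYP-D3(BJ)/def2-SVP in the gas phase.

B: And the standard state?

A: A molar reference state gives a 5.4 kcal/mol barrier in free energy (harmonic, 1 M) above the reactant at its lowest located minimum at ωB97M-V/def2-TZVP//B3LYP-D3(BJ)/def2-SVP in the gas phase. Applied to the low-mode treatment, it gives a 5.0 kcal/mol barrier in free energy (low modes after Grimme, 1 M) above the reactant at its lowest located minimum at ωB97M-V/def2-TZVP//B3LYP-D3(BJ)/def2-SVP in the gas phase.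

B: Each of these counts from one zero. Is there another place to start the count?

A: Yes, the minimum at the reactant end of the path. Counted from there, the step has a 1.3 kcal/mol barrier in electronic energy above the minimum at the reactant end of the path at ωB97M-V/def2-TZVP//B3LYP-D3(BJ)/def2-SVP in the gas phase.

B: Where does the step lead?

A: The step has a reaction energy of -46.2 kcal/mol in electronic energy between the minima at the two ends of the path at B3LYP-D3(BJ)/def2-SVP in the gas phase. It also shows a reaction energy of -49.1 kcal/mol in electronic energy between the minima at the two ends of the path at ωB97M-V/def2-TZVP//B3LYP-D3(BJ)/def2-SVP in the gas phase.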